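Start with the groups around the reacting atoms. In `Cl[C:8]([CH:9]=[CH2:6])=[CH2:4]` the chlorine sits on C8, an inner carbon of the four-carbon chain C4, C8, C9, C6; both ends, C4 and C6, are methylene carbons. In `C/[CH:2]=[CH:1]/[N+](=O)[O-]` the nitro group stands on C1 and the methyl group on C2, on opposite sides of the double bond.

Which bonds have to change to reach `C[C@@H:2]1[CH2:4][C:8](Cl)=[CH:9][CH2:6][C@H:1]1[N+](=O)[O-]`? Two new bonds form, C6-C1 and C4-C2, and a six-membered carbocycle results. C6-C9, C8-C4 and C1-C2 each drop to a single bond. C9-C8 rises to a double bond, and the chlorine remains on it. So the nitro-bearing carbon ends up beside C6 and the methyl-bearing carbon beside C4.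

What does the saddle point look like? In the optimised structure the reacting atoms form a ring of six atoms, and the approach is exo. All geometries, the saddle point and the minima on both sides, come from B3LYP-D3(BJ)/def2-SVP in the gas phase; every other level is a single point on these structures.

How high is the barrier at the geometry's own level, and what does ring closure return? A convention comes before any number: energies are given in electronic energy at B3LYP-D3(BJ)/def2-SVP in the gas phase, unless something else is named, and a barrier is counted from the separated molecules. The calculation finds a barrier in electronic energy above the separated molecules at B3LYP-D3(BJ)/def2-SVP in the gas phase that comes to 9.7 kcal/mol. Across the whole step it yields a reaction energy in electronic energy between the separate, relaxed molecules of the two sides at B3LYP-D3(BJ)/def2-SVP in the gas phase that comes to -48.5 kcal/mol.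

What happens when only the basis set is exchanged? The single points give a barrier in electronic energy above the separated molecules at B3LYP-D3(BJ)/def2-TZVP//B3LYP-D3(BJ)/def2-SVP in the gas phase that comes to 13.8 kcal/mol. Against the starting value, in electronic energy in the gas phase, the change from B3LYP-D3(BJ)/def2-SVP to B3LYP-D3(BJ)/def2-TZVP//B3LYP-D3(BJ)/def2-SVP raises the barrier, counted from the separated molecules, by 4.1 kcal/mol. The accompanying result is a reaction energy in electronic energy between the separate, relaxed molecules of the two sides at B3LYP-D3(BJ)/def2-TZVP//B3LYP-D3(BJ)/def2-SVP in the gas phase that comes to -40.9 kcal/mol.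

What does the next level by name deliver, with the original basis set kept? Here one obtains a barrier in electronic energy above the separated molecules at PBE0-D3(BJ)/def2-SVP//B3LYP-D3(BJ)/def2-SVP in the gas phase that comes to 8.1 kcal/mol. Set beside the geometry's own level, in electronic energy in the gas phase, the change from B3LYP-D3(BJ)/def2-SVP to PBE0-D3(BJ)/def2-SVP//B3LYP-D3(BJ)/def2-SVP lowers the barrier, counted from the separated molecules, by 1.6 kcal/mol. For the step as a whole there is a reaction energy in electronic energy between the separate, relaxed molecules of the two sides at PBE0-D3(BJ)/def2-SVP//B3LYP-D3(BJ)/def2-SVP in the gas phase that comes to -58.4 kcal/mol.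

And the first of the two remaining levels? The computed value is a barrier in electronic energy above the separated molecules at ωB97X-D/def2-SVP//B3LYP-D3(BJ)/def2-SVP in the gas phase that comes to 13.9 kcal/mol. As for the shift, in electronic energy in the gas phase, the change from B3LYP-D3(BJ)/def2-SVP to ωB97X-D/def2-SVP//B3LYP-D3(BJ)/def2-SVP raises the barrier, counted from the separated molecules, by 4.2 kcal/mol. Product against reactants comes out as a reaction energy in electronic energy between the separate, relaxed molecules of the two sides at ωB97X-D/def2-SVP//B3LYP-D3(BJ)/def2-SVP in the gas phase that comes to -56.4 kcal/mol.

What is left is the second of them. It returns a barrier in electronic energy above the separated molecules at ωB97M-V/def2-TZVP//B3LYP-D3(BJ)/def2-SVP in the gas phase that comes to 16.8 kcal/mol. With it goes a reaction energy in electronic energy between the separate, relaxed molecules of the two sides at ωB97M-V/def2-TZVP//B3LYP-D3(BJ)/def2-SVP in the gas phase that comes to -49.9 kcal/mol. Referred to the starting level, in electronic energy in the gas phase, the change from B3LYP-D3(BJ)/def2-SVP to ωB97M-V/def2-TZVP//B3LYP-D3(BJ)/def2-SVP raises the barrier, counted from the separated molecules, by 7.1 kcal/mol.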